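What happens at the transition state of `[H]/N=[CH:8]\[O:9]/[CH:1]=[CH:5]/C>>[H]/N=[CH:8]\[CH:5](C)[CH:1]=[O:9]`, and what does the step cost?

Let us begin with what the forecaster could see, and what not. It had the two structures, the list of bonds that change, the level and the medium, and it had no number of the calculation. In the reactant, C8 carries a double bond to nitrogen and a single bond to O9. O9 is joined to C1, and C1 has a double bond to C5, which bears the methyl group. In the product, C8 is bonded to C5 and O9 is a carbonyl oxygen on C1. So C8-C5 forms and C8-O9 breaks, while C1-O9 rises to a double bond and C1-C5 drops to a single bond.

The forecaster reasoned that a carbon group shifting along the chain from O9 to C5 would find no comfortable concerted path. It argued that falling apart into fragments would be costly too. The forecaster pictured a cyclic transition state, a ring of four atoms, with C8 partly bound to both O9 and C5. The nitrogen lone pair and the methyl group should lower the cost somewhat, but the forecaster judged that the step would stay hard. It concluded that the bridging arrangement would set the price of the step. The forecaster expected the forming bond to be long at the transition state and the breaking bond to be stretched. It inferred that making and breaking would be balanced and that the transition state would be central.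

Now to the calculation, with a word on conventions: energies are given in electronic energy at ωB97M-V/def2-TZVP//B3LYP-D3(BJ)/def2-SVP in the gas phase, unless something else is named, and a barrier is counted from the minimum at the reactant end of the path. In the calculation, the step as a whole comes with a reaction energy in electronic energy between the minima at the two ends of the path at ωB97M-V/def2-TZVP//B3LYP-D3(BJ)/def2-SVP in the gas phase that comes to -7.5 kcal/mol. The computed path has to pass a barrier in electronic energy above the minimum at the reactant end of the path at ωB97M-V/def2-TZVP//B3LYP-D3(BJ)/def2-SVP in the gas phase that comes to 64.5 kcal/mol. The blind forecast of 45.0 kcal/mol for the barrier in electronic energy above the minimum at the reactant end of the path at ωB97M-V/def2-TZVP//B3LYP-D3(BJ)/def2-SVP in the gas phase lies 19.5 kcal/mol under the calculated value.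

Next come the two bonds at C8. The optimised reactant has C8-O9 at 1.37 Å at the reactant end of the path, and the saddle point has C8-O9 at 1.90 Å at the transition state. The forecast of 1.90 Å for C8-O9 is exactly the calculated value and counts as a hit. The new bond appears in the product as C8-C5 at 1.52 Å at the product end of the path, and the saddle point holds C8-C5 at 2.18 Å at the transition state. On the forming side, the forecast of 2.10 Å for C8-C5 is 0.08 Å shorter than the calculated value and counts as a hit.

Two further measures come next, and the bond orders are of Wiberg's kind, in the IAO basis and the charges are IAO charges, at B3LYP-D3(BJ)/def2-SVP. The saddle point shows a bond order of 0.34 for C8-C5 at the transition state and a bond order of 0.41 for C8-O9. The other two bonds of the ring stand at a bond order of 1.44 for C1-O9 and a bond order of 1.36 for C1-C5. For the oxygen, the reactant shows O9 with a charge of -0.32 e at the reactant end of the path, and the saddle point shows O9 with a charge of -0.42 e at the transition state. The receiving carbon appears as C5 with a charge of -0.16 e at the reactant end of the path and as C5 with a charge of -0.29 e at the transition state. The moving carbon appears as C8 with a charge of 0.21 e at the reactant end of the path and as C8 with a charge of 0.18 e at the transition state.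

How far have the bonds come? C8-C5 has made 34% of its change in bond order, and C8-O9 has made 60% of its change in bond order. The two forming and breaking bonds have made 47% of their change in bond order on average, with a synchronicity of 0.72 at the transition state. At the transition state, C8-C5 is less advanced than C8-O9. Breaking thus runs ahead of making, against the forecast that the two would be balanced. The path runs in one stage. Now its position on the path: the blind forecast that the transition state would be central holds: the saddle point is central.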